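I take the reaction as drawn: `C[CH2:8][OH:5].COC[C:3](c1ccccc1F)=[O:4]>>C[CH:8]=[O:5].COC[C@H:3](c1ccccc1F)[OH:4]`.

Two bonds have to form, H8-C3 and H5-O4. Two have to break, H8-C8 and O5-H5. I read the rest off the atoms. H8 leaves C8 of the alcohol `C[CH2:8][OH:5]` and ends on C3 of the ketone `COC[C:3](=[O:4])c1ccccc1F`. H5 leaves O5 and ends on O4. With H8 and H5 gone, C8-O5 rises to a double bond, and that gives `C[CH:8]=[O:5]`. C3-O4 drops to a single bond, and that gives `COC[C@@H:3]([OH:4])c1ccccc1F`. C8 keeps its methyl group and one further hydrogen. On the left, C3 carries a methoxymethyl arm and a six-membered aromatic ring with fluorine on the carbon next to the point of attachment. On the right, C3 carries four different groups, and the product is drawn as one mirror form.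

The step drawn here, read from left to right, is an uncatalysed transfer of two hydrogens from an alcohol to a carbonyl group.

Now I need the saddle point of this step. It and the minima on both sides were optimised at B3LYP-D3(BJ)/def2-SVP in the gas phase. Every other level I use is a single point on those same structures. Two questions are open. What does going to each other level do to the barrier? And how high is the barrier at each level? I fix the convention now. Unless something else is named, barriers are counted from the separated molecules and given in electronic energy, in the gas phase, at B3LYP-D3(BJ)/def2-SVP.

Three other levels stand open, and I take them in turn. I begin with the level whose name opens like the geometry's own. Going from B3LYP-D3(BJ)/def2-SVP to B3LYP/6-31G(d)//B3LYP-D3(BJ)/def2-SVP, in electronic energy in the gas phase, raises the barrier, counted from the separated molecules, by 11.2 kcal/mol. I note that and move to the next level. Going from B3LYP-D3(BJ)/def2-SVP to M06-2X/6-311+G(d,p)//B3LYP-D3(BJ)/def2-SVP, in electronic energy in the gas phase, raises the barrier, counted from the separated molecules, by 8.3 kcal/mol. One level remains. Going from B3LYP-D3(BJ)/def2-SVP to ωB97M-V/def2-TZVP//B3LYP-D3(BJ)/def2-SVP, in electronic energy in the gas phase, raises the barrier, counted from the separated molecules, by 9.4 kcal/mol.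

Now the barriers themselves, in the same order. My starting point is a 17.4 kcal/mol barrier at B3LYP-D3(BJ)/def2-SVP in the gas phase, in electronic energy, above the separated molecules. For the level of the opening shift, the calculation gives a 28.6 kcal/mol barrier at B3LYP/6-31G(d)//B3LYP-D3(BJ)/def2-SVP in the gas phase, in electronic energy, above the separated molecules. I write down the next one, a 25.7 kcal/mol barrier at M06-2X/6-311+G(d,p)//B3LYP-D3(BJ)/def2-SVP in the gas phase, in electronic energy, above the separated molecules. The remaining level leaves me with a 26.8 kcal/mol barrier at ωB97M-V/def2-TZVP//B3LYP-D3(BJ)/def2-SVP in the gas phase, in electronic energy, above the separated molecules.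

One more question concerns the two ends of the path. How do the separate molecules on the left and on the right stand against each other at each level? I keep the same order and start with a -0.7 kcal/mol reaction energy at B3LYP-D3(BJ)/def2-SVP in the gas phase, in electronic energy, between the separate, relaxed molecules of the two sides. Then comes a 0.8 kcal/mol reaction energy at B3LYP/6-31G(d)//B3LYP-D3(BJ)/def2-SVP in the gas phase, in electronic energy, between the separate, relaxed molecules of the two sides. Next I have a -2.1 kcal/mol reaction energy at M06-2X/6-311+G(d,p)//B3LYP-D3(BJ)/def2-SVP in the gas phase, in electronic energy, between the separate, relaxed molecules of the two sides. I close the list with a -2.0 kcal/mol reaction energy at ωB97M-V/def2-TZVP//B3LYP-D3(BJ)/def2-SVP in the gas phase, in electronic energy, between the separate, relaxed molecules of the two sides.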